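`C[C:1](C)=[S+:4][O-:9].O=C/[CH:7]=[CH:5]/c1ccco1`

Let us start with what sits on the board. Two methyl groups sit on C1, and S4 beside it carries O9. On the other molecule, the aldehyde group sits on C7 and the furan ring sits on C5. Written out in full, we have `C[C:1](C)=[S+:4][O-:9].O=C/[CH:7]=[CH:5]/c1ccco1>>C[C:1]1(C)[S:4][O:9][C@@H:7](C=O)[C@@H:5]1c1ccco1`.

The step drawn here, read from left to right, is a 1,3-dipolar cycloaddition of a sulfine (a thiocarbonyl oxide) to an alkene.

Two bonds form, C1-C5 and O9-C7. C1-S4 drops to a single bond, and C5-C7 drops to a single bond as well. The product carries a five-membered ring made of C1, S4, O9, C7 and C5. At the transition state the reacting atoms form a five-membered ring, in an endo arrangement, with the aldehyde carbonyl group s-trans to the C5-C7 double bond.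

What would we expect from these structures alone? The forecaster reasoned that a sulfine would be a reactive partner and that the aldehyde group would activate the alkene. It expected these two features to lower the barrier relative to a simple alkene. It also expected the quaternary carbon and the lost conjugation of the furan-bearing alkene to raise the barrier somewhat. The forecaster reasoned that two new sigma bonds would replace the carbon-carbon pi bond and a weak sulfur-oxygen pi interaction, a mistaken tally, since the pi bond that the drawn sulfine loses is the carbon-sulfur one. The forecaster judged that the new ring would carry no real penalty, and it concluded that the step should run downhill.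

Now, how high is the climb? One convention comes before any number: energies are given in electronic energy at ωB97M-V/def2-TZVP//B3LYP-D3(BJ)/def2-SVP in the gas phase, unless something else is named, and a barrier is counted from the separated molecules. For this saddle point the calculation finds a 25.7 kcal/mol barrier in electronic energy above the separated molecules at ωB97M-V/def2-TZVP//B3LYP-D3(BJ)/def2-SVP in the gas phase. The blind forecast of 16.0 kcal/mol for the barrier in electronic energy above the separated molecules at ωB97M-V/def2-TZVP//B3LYP-D3(BJ)/def2-SVP in the gas phase lies 9.7 kcal/mol under the calculated value.

Let us keep the geometries and change the method. The barrier in electronic energy above the separated molecules in the gas phase, always with the saddle point and the minima on both sides as optimised at B3LYP-D3(BJ)/def2-SVP, comes to 15.0 kcal/mol at B3LYP-D3(BJ)/def2-SVP, 27.8 kcal/mol at B3LYP/6-31G(d), 15.5 kcal/mol at B3LYP-D3(BJ)/6-31G(d), 19.3 kcal/mol at ωB97X-D/def2-SVP and 25.7 kcal/mol at ωB97M-V/def2-TZVP. We can take the shifts one at a time. Going from B3LYP-D3(BJ)/def2-SVP to B3LYP/6-31G(d)//B3LYP-D3(BJ)/def2-SVP, in electronic energy in the gas phase, raises the barrier, counted from the separated molecules, by 12.7 kcal/mol. Adding the dispersion correction to that small basis gives the next entry on the board: going from B3LYP-D3(BJ)/def2-SVP to B3LYP-D3(BJ)/6-31G(d)//B3LYP-D3(BJ)/def2-SVP, in electronic energy in the gas phase, moves the barrier, counted from the separated molecules, by 0.5 kcal/mol, which counts as about the same. The remaining comparison on this basis set is a different functional: going from B3LYP-D3(BJ)/def2-SVP to ωB97X-D/def2-SVP//B3LYP-D3(BJ)/def2-SVP, in electronic energy in the gas phase, raises the barrier, counted from the separated molecules, by 4.2 kcal/mol.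

Last, we surround the molecules with a continuum. Going from the gas phase to a conductor-like polarizable continuum model of toluene at B3LYP-D3(BJ)/def2-SVP, in electronic energy, raises the barrier, counted from the separated molecules, by 1.9 kcal/mol. With the second model, going from the gas phase to the SMD (solvation model based on density) continuum model of toluene at B3LYP-D3(BJ)/def2-SVP, in electronic energy, raises the barrier, counted from the separated molecules, by 2.5 kcal/mol. We then turn to the polar medium. Going from the gas phase to a conductor-like polarizable continuum model of acetonitrile at B3LYP-D3(BJ)/def2-SVP, in electronic energy, raises the barrier, counted from the separated molecules, by 3.7 kcal/mol. Its companion entry completes the set: going from the gas phase to the SMD (solvation model based on density) continuum model of acetonitrile at B3LYP-D3(BJ)/def2-SVP, in electronic energy, raises the barrier, counted from the separated molecules, by 3.3 kcal/mol.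

Where does the step lead? We write down a reaction energy in electronic energy between the separate, relaxed molecules of the two sides at ωB97M-V/def2-TZVP//B3LYP-D3(BJ)/def2-SVP in the gas phase that comes to -23.7 kcal/mol. The blind forecast of -30.0 kcal/mol for the reaction energy in electronic energy between the separate, relaxed molecules of the two sides at ωB97M-V/def2-TZVP//B3LYP-D3(BJ)/def2-SVP in the gas phase lies 6.3 kcal/mol under the calculated value. We also have a reaction energy in electronic energy between the minima at the two ends of the path at ωB97M-V/def2-TZVP//B3LYP-D3(BJ)/def2-SVP in the gas phase that comes to -17.4 kcal/mol. We add a reaction energy in electronic energy between the minima at the two ends of the path at B3LYP-D3(BJ)/def2-SVP in the gas phase that comes to -19.3 kcal/mol.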